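`C[C:4]#[N+:6][CH-:3][C:7](Oc1ccccc1)=[CH2:5]`

Note for later, start with what does not change. Both reactions run along the same five-atom chain: C4 carries a methyl group and is triple-bonded to N6, N6 carries a formal plus and is bonded to C3, C3 carries a formal minus and is bonded to C7, and C7 is double-bonded to the methylene end C5. Drawn with labels, the phenoxy member is `C[C:4]#[N+:6][CH-:3][C:7](Oc1ccccc1)=[CH2:5]>>C[C:4]1=[N:6][CH:3]=[C:7](Oc2ccccc2)[CH2:5]1` and the trifluoromethyl member is `C[C:4]#[N+:6][CH-:3][C:7](C(F)(F)F)=[CH2:5]>>C[C:4]1=[N:6][CH:3]=[C:7](C(F)(F)F)[CH2:5]1`.

Reading the drawings: the two ends of the chain meet, and the product has a five-membered ring. C4-C5 is the one new bond. C4-N6 goes from triple to double as drawn, C3-C7 rises to a double bond, and C7-C5 drops to a single bond.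

The one change is the group on C7, phenoxy in one member and trifluoromethyl in the other. The group therefore sits directly on a reacting atom: C7 is part of both C3-C7 and C7-C5, and it is the neighbour of C5, one end of the new bond.

Open questions for me: what does swapping this group do to the barrier? How far has the new bond come at each transition state? Where does each step end?

Unless something else is named, an energy here is an electronic energy at ωB97M-V/def2-TZVP on geometries from B3LYP-D3(BJ)/def2-SVP in the gas phase, and a barrier is counted from the reactant at its lowest located minimum. On the barrier, from the phenoxy member to the trifluoromethyl member the barrier in electronic energy above the reactant at its lowest located minimum at ωB97M-V/def2-TZVP//B3LYP-D3(BJ)/def2-SVP in the gas phase goes down by 1.2 kcal/mol, from 11.4 kcal/mol to 10.2 kcal/mol.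

Now each transition state. Bond orders are Wiberg bond orders in the IAO basis, at B3LYP-D3(BJ)/def2-SVP. The bond to ask about is the new one, two atoms from the group along the chain C7, C5, C4: the share of its change in bond order that C4-C5 has made at the transition state of the phenoxy member, 25%, and that at the transition state of the trifluoromethyl member, 25%, are about the same. For the position on the path, the transition state is early in both members.

Then the far end of the step, the ring product: the reaction energy in electronic energy between the separate, relaxed molecules of the two sides at ωB97M-V/def2-TZVP//B3LYP-D3(BJ)/def2-SVP in the gas phase for the phenoxy member, -47.1 kcal/mol, is higher than that for the trifluoromethyl member, -52.3 kcal/mol.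

Back to the barrier once more, the barrier in electronic energy above the reactant at its lowest located minimum at B3LYP-D3(BJ)/def2-SVP in the gas phase for the phenoxy member, 13.6 kcal/mol, and that for the trifluoromethyl member, 13.6 kcal/mol, are about the same.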